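`C#[C:4][C:7](C)(O)[N:8]=[C:1]=O`

Take the ring of four reacting atoms at the saddle point, C1, C4, C7 and N8, and read it off this reaction: `C#[C:4][C:7](C)(O)[N:8]=[C:1]=O>>C#[C:4][C:1](=O)/[N:8]=[C:7](\C)O`. The bonds that change in this step: a carbon-carbon bond forms, a carbon-carbon bond breaks, a carbon-nitrogen single bond becomes a double bond and a carbon-nitrogen double bond becomes a single bond; the members of its class, steps that start from one molecule, drawn from two public data sets and recomputed here, share this pattern. Membership goes by the changing bonds and by which of them share an atom, not by what else the molecule bears; the largest member has 10 non-hydrogen atoms. What do you have on the left? One open-chain molecule built around C7. C7 carries a methyl group, a hydroxyl group, N8 and C4. C4 is one end of a carbon-carbon triple bond, and the other end bears a hydrogen, which makes this an ethynyl group. N8 belongs to an isocyanate group: it is doubly bonded to C1, and C1 is doubly bonded to an oxygen atom. Which bonds change? C7-C4 breaks and C1-C4 forms. C7-N8 rises to a double bond, and C1-N8 drops to a single bond. What is new in the product at these atoms? C1 is now a carbonyl carbon that bears the ethynyl group and N8, and C7 bears its methyl group, its hydroxyl group and the double bond to N8. The two barriers told here count from the minimum at the reactant end of the path; in this class one molecule passes through the saddle point; all at B3LYP-D3(BJ)/def2-SVP in the gas phase, the geometries and harmonic frequencies too. To the electronic barrier is added the change in zero-point energy, the energy that a molecule's vibrations keep even at absolute zero. In electronic energy the barrier is 53.6 kcal/mol, with zero-point energy 52.2 kcal/mol: this step's correction comes to -1.4 kcal/mol. 139 steps of the class are counted: their median correction is -2.6 kcal/mol, and four of five run from -3.7 kcal/mol to -1.7 kcal/mol; this step's correction lies over that range. On a further step of the class take 2.6 kcal/mol off the electronic barrier and keep a margin of 1.1 kcal/mol: that held in at least four of five counted steps. Tried on this step: 53.6 kcal/mol with 2.6 kcal/mol taken off comes to 51.0 kcal/mol; the calculation gives 52.2 kcal/mol: 1.2 kcal/mol off, outside the margin.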